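In the reaction `Fc1ccc([C:5]#[N+:9][CH2-:1])cc1.c1cc(C[C:4]#[CH:2])co1>>Fc1ccc([C:5]2=[N:9][CH2:1][CH:2]=[C:4]2Cc2ccoc2)cc1`, a phenyl ring with fluorine para to the point of attachment sits on C5, and a methylene group linked to a furan ring sits on C4. As drawn, from left to right, this step is a 1,3-dipolar cycloaddition of a nitrile ylide to an alkyne. The nitrile ylide `[CH2-:1][N+:9]#[C:5]c1ccc(F)cc1` has C5 joined by a triple bond to N9, which bears the formal positive charge; N9 is also joined to C1, a carbon with two hydrogens and the formal negative charge. The alkyne `[CH:2]#[C:4]Cc1ccoc1` ends in C2, which holds one hydrogen, and its triple bond joins C2 to C4, the substituted carbon. Two bonds form: C5-C4 and C1-C2. The new C5-C4 bond places the aryl-bearing carbon next to the carbon with the furan-linked methylene group, and the new C1-C2 bond joins the two reacting carbons that carry hydrogen. The C4-C2 triple bond of the alkyne stands as a double bond in the product `Fc1ccc(C2=NCC=C2Cc2ccoc2)cc1`. The carbon-nitrogen triple bond of the ylide stands there as a double bond as well, and the product carries no formal charges. The new ring, as drawn, has five atoms, four carbons and one nitrogen. The level is B3LYP-D3(BJ)/def2-SVP throughout, and the kind of energy is electronic; no structure was relaxed in a solvent model: each such model acts on the gas-phase geometries as they are; each barrier stands above the separated molecules. In the gas phase this step's barrier is 3.7 kcal/mol; in a conductor-like polarizable continuum model of toluene it is 4.8 kcal/mol, a shift of +1.1 kcal/mol with the change of medium. Looking at all 305 counted steps of this class, eight of ten shifts lie from +0.6 kcal/mol to +1.4 kcal/mol, around a median of +1.0 kcal/mol; this step, itself counted, lies within that span. Should a further step of the class come up, the class's rule gives that step's barrier in the conductor-like model of toluene as the one in the gas phase plus 1.0 kcal/mol; the margin on that is 0.4 kcal/mol, the farthest that the span runs from its median; the margin speaks of the shift alone and leaves open whether the continuum model is right. With this step's own numbers the rule reads 3.7 kcal/mol plus 1.0 kcal/mol, or 4.7 kcal/mol, beside 4.8 kcal/mol computed in the conductor-like model of toluene; the two lie 0.1 kcal/mol apart, inside the margin; with nothing added the gap would be 1.1 kcal/mol.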